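Look at the chain `C/[CH:6]=[CH:7]/COC/[CH:1]=[CH:9]/[CH:2]=[CH2:3]` before you think about any energy. At one end you find four carbons in a row, C3, C2, C9 and C1, drawn with alternating double and single bonds, and C3 is a bare methylene end. At the other end sits the double bond C6-C7, with a methyl group on C6. What joins the two ends? A tether of a methylene, an oxygen and another methylene, running from C1 to C7. In the product `C[C@@H:6]1[CH2:3][CH:2]=[CH:9][C@H:1]2COC[C@H:7]21` two new bonds are drawn: C3-C6 forms and C1-C7 forms. C2-C9 rises to a double bond, while C6-C7 drops to a single bond. The product therefore has a six-membered carbon ring sharing an edge with a five-membered ring that holds the oxygen, and the calculation follows the cis shape of the transition state.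

How high would you put the climb from the structures alone? The forecaster reasoned that neither partner carries a polar group, so the barrier should be that of a plain cycloaddition. It thought that the tether would help somewhat by keeping the ends near each other. It also expected the open chain to pay something for folding up. For the reaction energy, the forecaster reasoned that trading two pi bonds for two sigma bonds should release much energy, but it expected the fused rings and the lost conjugation to take some of that back.

Now you need a convention: what follows is electronic energy at ωB97M-V/def2-TZVP on geometries from B3LYP-D3(BJ)/def2-SVP in the gas phase wherever nothing else is named, with each barrier counted from the reactant at its lowest located minimum. For the saddle point the calculation finds a 28.3 kcal/mol barrier in electronic energy above the reactant at its lowest located minimum at ωB97M-V/def2-TZVP//B3LYP-D3(BJ)/def2-SVP in the gas phase. On the height of the climb, the blind forecast of 27.0 kcal/mol for the barrier in electronic energy above the reactant at its lowest located minimum at ωB97M-V/def2-TZVP//B3LYP-D3(BJ)/def2-SVP in the gas phase came out 1.3 kcal/mol too low, which counts as a hit. The blind forecast of -33.0 kcal/mol for the reaction energy in electronic energy between the separate, relaxed molecules of the two sides at ωB97M-V/def2-TZVP//B3LYP-D3(BJ)/def2-SVP in the gas phase came out 5.9 kcal/mol too high.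

Is that one barrier the whole answer? Walk through the kinds of energy with me. With the vibrations at their lowest level, going from electronic energy to electronic energy with zero-point energy at B3LYP-D3(BJ)/def2-SVP in the gas phase raises the barrier, counted from the reactant at its lowest located minimum, by 1.1 kcal/mol. Going from electronic energy to enthalpy at B3LYP-D3(BJ)/def2-SVP in the gas phase moves the barrier, counted from the reactant at its lowest located minimum, by 0.4 kcal/mol, which counts as about the same. Then comes a 32.7 kcal/mol barrier in free energy (harmonic, 1 atm) above the reactant at its lowest located minimum at ωB97M-V/def2-TZVP//B3LYP-D3(BJ)/def2-SVP in the gas phase. Treat the soft vibrations differently and you get a 31.7 kcal/mol barrier in free energy (low modes after Grimme, 1 atm) above the reactant at its lowest located minimum at ωB97M-V/def2-TZVP//B3LYP-D3(BJ)/def2-SVP in the gas phase. The standard state of a free energy for dissolved species is a fixed reference concentration of each species, in place of the fixed reference pressure used for a gas. With that reference the computed value is a 32.7 kcal/mol barrier in free energy (harmonic, 1 M) above the reactant at its lowest located minimum at ωB97M-V/def2-TZVP//B3LYP-D3(BJ)/def2-SVP in the gas phase.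

And from where do you count? There is a second starting point on the path itself, and from it the same saddle point shows a 24.8 kcal/mol barrier in electronic energy above the minimum at the reactant end of the path at ωB97M-V/def2-TZVP//B3LYP-D3(BJ)/def2-SVP in the gas phase.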